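In `[H]/N=C(/C)[C:5](=C)/[N+:3](O)=[C-:2]/[H]>>[H]/N=C(/C)[C:5](=C)/[CH:2]=[N:3]/O`, the bond to be made is C5-C2 and the bond to be broken is C5-N3. What changes in this step is this: a carbon-carbon bond forms and a carbon-nitrogen bond breaks; the class of this step holds steps that start from one molecule, taken from a public data set and computed anew, that share one pattern of such changes with it. Of a structure only the changing bonds, and which of them have an atom in common, decide on membership; 10 non-hydrogen atoms is the largest member's size. The reactant is an open chain with opposite formal charges on two neighbouring atoms. C2 is a terminal carbon that carries one hydrogen and the negative charge, and a double bond joins it to N3. N3 carries the positive charge and has three partners: C2, a hydroxyl group and C5. C5 is an alkene carbon, joined by a double bond to a terminal methylene group. Its other substituent is an imine carbon, which bears a methyl group and a double bond to a nitrogen with one hydrogen. The three reacting atoms lie in the chain C5, N3, C2, with N3 at its centre, and the carbon substituent C5 passes from N3 to the neighbouring C2. The product is a neutral oxime: C2 now bears C5, its one hydrogen and the double bond to N3, while N3 bears the hydroxyl group and has lost its formal charge, as C2 has. Geometries from B3LYP-D3(BJ)/def2-SVP; on them electronic energies in the gas phase, barriers from the minimum at the reactant end of the path. At B3LYP/def2-SVP this step's barrier is 42.9 kcal/mol, at B3LYP-D3(BJ)/def2-SVP 43.2 kcal/mol: a move by +0.3 kcal/mol. For that change the class's median is +0.3 kcal/mol over 155 steps computed alike; eight of ten lie between -0.3 kcal/mol and +0.8 kcal/mol; this step lies inside that span. The class's median move is small, +0.3 kcal/mol, so it is the allowance that counts; take the barrier at B3LYP/def2-SVP of a next step computed alike and add the median of its class; the barrier at B3LYP-D3(BJ)/def2-SVP should lie within 0.6 kcal/mol of that: eight of ten or more of the counted steps lay inside. Taken as it is, this step's barrier at B3LYP/def2-SVP misses the one at B3LYP-D3(BJ)/def2-SVP by 0.3 kcal/mol; adding the median gives 43.2 kcal/mol and leaves 0.0 kcal/mol: within the allowance. This step is one of the 155 steps counted.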